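`O=c1o[cH:2][cH:1][cH:6][cH:3]1.[CH:5]#[CH:8]>>O=C1O[C@H:2]2[CH:1]=[CH:6][C@@H:3]1[CH:5]=[CH:8]2`

`O=c1o[cH:2][cH:1][cH:6][cH:3]1.CS[C:8]#[CH:5]>>CS[C:8]1=[CH:5][C@H:3]2C(=O)O[C@@H:2]1[CH:1]=[CH:6]2`

The pair shown is made of two reactions of a single class: each time, from left to right as drawn, a Diels-Alder reaction of a 2-pyrone with an alkyne.

One group separates the two reactions: C8 of the alkyne carries a hydrogen in the hydrogen member and a methylthio group, bonded through sulfur, in the methylthio member. Each left-hand side has two molecules, the pyrone and an alkyne. Each right-hand side is one bridged bicyclic molecule, in which the carbonyl carbon and the ring oxygen of the old pyrone form one bridge between C2 and C3.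

The bond changes are the same in both members. Two bonds form: C3-C5 and C2-C8. C5-C8, a triple bond on the left, is a double bond on the right. C1-C2 and C3-C6, double in the pyrone, are single bonds on the right, and C6-C1, single in the pyrone, is a double bond on the right.

The changed group sits directly on one of the atoms whose bonds change. On the left-hand side, C8 is an alkyne carbon bearing the group, and C5 at the other end of the triple bond carries a hydrogen. On the right-hand side, the group is on C8, now a ring alkene carbon, bonded to C2 through the new bond and to C5 through the double bond.

Lower means further towards the negative; at 1.0 kcal/mol or less apart, two reaction energies are too close to call; both reaction energies are defined alike: the difference between the separate, relaxed molecules of the two sides, with the left-hand side subtracted; the same structures, those optimised at B3LYP-D3(BJ)/def2-SVP, are used at both levels; only the level changes; the reaction energies stay electronic and in the gas phase.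

The hydrogen member has a reaction energy of -31.5 kcal/mol at B3LYP/def2-SVP, the methylthio member one of -30.7 kcal/mol; the two differ by 0.8 kcal/mol: too close to call.

The reaction energies at B3LYP-D3(BJ)/def2-SVP are -37.4 kcal/mol (the hydrogen member) and -39.1 kcal/mol (the methylthio member), so that the methylthio member lies 1.7 kcal/mol lower.

On paper, the methylthio member's reaction forwards and the hydrogen member's backwards add up to an exchange, whose energy is the methylthio member's reaction energy less the hydrogen member's.

Putting B3LYP-D3(BJ)/def2-SVP in place of B3LYP/def2-SVP shifts the hydrogen member's reaction energy by -5.9 kcal/mol and the methylthio member's by -8.4 kcal/mol; the difference was +0.8 kcal/mol and becomes -1.7 kcal/mol: a change of 2.5 kcal/mol.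

From 320 reactions of this class 550 pairs were formed and counted: one reaction energy shifts by 8.9 kcal/mol and a pair's difference by 1.2 kcal/mol (median sizes); in eight pairs out of ten the difference changes by 2.3 kcal/mol at most; a lower member can be named at B3LYP/def2-SVP in 433 pairs: at B3LYP-D3(BJ)/def2-SVP the same member is lower in 377, the other in 4, and the call is too close in 52; this pair is one of the pairs counted for the class.

For one more pair from the class, take the difference as it stands at B3LYP/def2-SVP and use that value at B3LYP-D3(BJ)/def2-SVP: eight pairs out of ten stay within 2.3 kcal/mol; the lower member stays the lower in 377 of 433 pairs that can be ranked; single reaction energies are shifted at least twice as much, 8.9 kcal/mol against 1.2 kcal/mol in the median; the 2.3 kcal/mol reflects how the differences scatter, not how accurate either level is.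

For this pair the rule is off by 2.5 kcal/mol, a miss outside the 2.3 kcal/mol that covers eight pairs in ten; no ranking can be given at B3LYP/def2-SVP; at B3LYP-D3(BJ)/def2-SVP the methylthio member is the lower.

How often such an estimate holds was counted on some computed cases of the class; for further cases it may hold less often.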